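The starting molecule is `C=[C:6](C)[CH:5](O)[C:4](=O)[O:2]C`. C5 is the carbon in the middle: it carries a hydroxyl group and a hydrogen, and it is bonded on one side to C6 and on the other to C4. C6 is an alkene carbon that bears a methyl group and a terminal methylene end. C4 is the carbonyl carbon of a methyl ester, and O2 is the ester oxygen that holds the methyl group.

The products are `O=[C:4]=[CH:5]O` and `C=[C:6](C)[O:2]C`. Reading the two sides against each other gives the list of changes. C6-O2 forms. C5-C6 breaks, and C4-O2 breaks. C5-C4, drawn single in the reactant, rises to a double bond in the hydroxyketene. The methoxy group thus leaves C4 and ends up on C6, while C5 and C4 depart as one fragment. The four reacting atoms C6, C5, C4 and O2 form a ring of four atoms at the transition state.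

Several things are open. Where do the atoms stand at the start of the stretch in which the bonds change, and what is the energy there? Where on that stretch does the transition state lie? How high is the barrier? At what point does each of the three bonds reach the midpoint of its change?

Two conventions are needed for the numbers. On the bonding side, the bond orders are of Wiberg's kind, in the IAO basis and the charges are IAO charges. On the energy side, what follows is electronic energy at B3LYP-D3(BJ)/def2-SVP in the gas phase wherever nothing else is named, with each barrier counted from the minimum at the reactant end of the path.

The place to start looking is the gap between C6 and O2, which are not bonded in the drawn reactant, along with the two bonds that are to be given up. In the calculation, 1% into the stretch of the path in which the bonds change, the electronic energy at B3LYP-D3(BJ)/def2-SVP in the gas phase stands at 32.3 kcal/mol above the minimum at the reactant end of the path; C6-O2 is 2.27 Å long (bond order 0.02), C5-C6 is 1.66 Å long (0.91), C4-O2 is 1.34 Å long (1.02).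

Does the path pass through any resting place on the way to the products? According to the computed profile, the path runs in one stage.

The next thing to settle is the position of the top. On this profile, the transition state lies at 46% of the stretch of the path in which the bonds change. As to its character, judged by how far the bond changes have come, the transition state is central.

What do the same three distances look like at that summit? The contact between C6 and O2 is again the one to watch, beside the two bonds of C5 and C4 that are being given up. There, 46% into the stretch of the path in which the bonds change, the electronic energy at B3LYP-D3(BJ)/def2-SVP in the gas phase stands at 92.4 kcal/mol above the minimum at the reactant end of the path; C6-O2 is 1.68 Å long (bond order 0.55), C5-C6 is 2.17 Å long (0.34), C4-O2 is 1.49 Å long (0.75).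

How are the three changes spread along the stretch? For the new bond, C6-O2 reaches half of its change at 45% of the stretch of the path in which the bonds change. For the carbon-carbon bond, C5-C6 reaches half of its change at 40% of that stretch. For the ester bond, C4-O2 reaches half of its change at 60% of that stretch.

What remains is the height of the barrier. The path's own summit corresponds to a 92.4 kcal/mol barrier in electronic energy above the minimum at the reactant end of the path at B3LYP-D3(BJ)/def2-SVP in the gas phase. A single-point energy on the same geometries yields a 97.5 kcal/mol barrier in electronic energy above the minimum at the reactant end of the path at ωB97M-V/def2-TZVP//B3LYP-D3(BJ)/def2-SVP in the gas phase.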